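In the reaction `C[C:6](=[O:5])[N:4](C)[SiH2:3]C(F)F>>C/[C:6]([O:5][SiH2:3]C(F)F)=[N:4]\C`, a methyl group sits on the carbonyl carbon C6 and a second methyl group sits on the amide nitrogen N4. The third substituent on N4 is a silyl group: Si3 bears two hydrogens and a difluoromethyl group.

The step drawn here, read from left to right, is a 1,3-shift of a silyl group from nitrogen to oxygen.

The reactant is an acetamide with both hydrogens of the parent nitrogen replaced, one by the methyl group and one by the silyl group. N4 therefore has three single bonds as drawn, to its methyl carbon, to C6 and to Si3. O5 is the carbonyl oxygen, doubly bonded to C6 and bonded to no other atom. Si3 has four neighbours: N4, the carbon of the difluoromethyl group and two hydrogens. The two fluorines stand on that carbon, one atom away from Si3. No atom in either drawn structure carries a formal charge. N4, C6 and O5 make up a chain of three atoms, and Si3 is attached to the N4 end of this chain in the reactant. Four bonds change in the drawn equation. Si3-O5 forms and Si3-N4 breaks, so one bond is made and one is lost at silicon. N4-C6 rises to a double bond, and C6-O5 drops to a single bond. Both methyl groups, the two hydrogens on Si3 and the difluoromethyl group keep their attachments throughout. The product, `C/[N:4]=[C:6](\C)[O:5][SiH2:3]C(F)F`, is an imidate: O5 now bears Si3 and has two single bonds, and N4 now bears the methyl group and a double bond to C6, with no bond to silicon.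

In this class one molecule passes through the saddle point; level, geometries and harmonic frequencies: B3LYP-D3(BJ)/def2-SVP, gas phase; both barriers count from the reactant at its lowest located minimum. The energy that vibrations keep at absolute zero, the zero-point energy, differs between starting point and saddle point: that difference is added. A correction of -0.6 kcal/mol leads from 13.3 kcal/mol in electronic energy to 12.7 kcal/mol with zero-point energy. Four in five of 104 counted reactions of the class show a correction from -0.8 kcal/mol to -0.3 kcal/mol, median -0.5 kcal/mol. What to try on a further reaction of the class: take off 0.5 kcal/mol, allow a margin of 0.3 kcal/mol; at least four cases in five stayed inside that. 13.3 kcal/mol less 0.5 kcal/mol leaves 12.8 kcal/mol; computed: 12.7 kcal/mol; the gap, 0.1 kcal/mol, lies inside the margin.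

How often such an estimate holds was counted on some computed cases of the class; for further cases it may hold less often.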